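What is drawn, and which groups sit on or next to the reacting atoms? The reaction is `CC[C:1]([C+](C(C)(C)C)[CH:7]=[CH2:4])=[CH2:3]>>CC[C:1]1=C(C(C)(C)C)[CH+:7][CH2:4][CH2:3]1`. As drawn, from left to right, this step is a 4 pi electrocyclic ring closure of a pentadienyl cation.

What does the reactant carry along its chain? The reactant `[CH2:4]=[CH:7][C+]([C:1](=[CH2:3])CC)C(C)(C)C` has an open chain of five carbons, running C3, C1, an unlabelled carbon, C7, C4. That unlabelled carbon, the middle one of the five, bears the formal positive charge and a tert-butyl group. It is bonded to both C1 and C7. C1 bears an ethyl group and is drawn doubly bonded to C3. C7 bears one hydrogen and is drawn doubly bonded to C4.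

What sits at the two ends of the chain? C3 and C4 are both methylene ends, each with two hydrogens and no other group. Three carbons lie between them along the chain: C1, the middle carbon and C7. The ethyl group therefore stands one atom in from the C3 end, and the tert-butyl group stands two atoms in from either end.

Which bonds change? The two methylene ends join: C4-C3 forms. C4-C7 drops to a single bond, and C1-C3 drops to a single bond. One bond forms and none breaks.

What is new in the product? The product `CC[C:1]1=C(C(C)(C)C)[CH+:7][CH2:4][CH2:3]1` holds a five-membered ring, closed by the new bond between C3 and C4, which are now ring methylene groups. Its one double bond is drawn from C1 to the carbon bearing the tert-butyl group, and C7, with its one hydrogen, now bears the formal positive charge.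

Geometries from B3LYP-D3(BJ)/def2-SVP; on them electronic energies in the gas phase, barriers from the reactant at its lowest located minimum. Between M06-2X/def2-TZVP and ωB97M-V/def2-TZVP this step's barrier moves by -0.8 kcal/mol: from 4.5 kcal/mol to 3.7 kcal/mol. Its class, 188 steps computed alike, has a median of -1.2 kcal/mol for that change, with eight of ten from -1.7 kcal/mol to -0.8 kcal/mol: this step lies at the upper edge of that span. For a next step of this class computed alike: add the class's median to the barrier at M06-2X/def2-TZVP and allow for 0.5 kcal/mol: in eight of ten or more of these steps the sum lay that near the barrier at ωB97M-V/def2-TZVP. This step's own sum, 3.3 kcal/mol, misses its barrier at ωB97M-V/def2-TZVP by 0.4 kcal/mol: within the allowance; without the median added the miss is 0.8 kcal/mol; this step is itself among the 188 steps counted.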